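`[H]/N=C\C[CH:2]([OH:5])[N:1](C)C`

A: Start with the ring of three atoms at the saddle point: N1, C2 and H2. In the reactant `[H]/N=C\C[CH:2]([OH:5])[N:1](C)C`, C2 carries H2, the hydroxyl oxygen O5 and the dimethylamino nitrogen N1.
B: And what happens inside that ring?
A: H2 moves from carbon to the neighbouring nitrogen. C2-H2 breaks, N1-H2 forms, and C2-N1 breaks in the same step. The amine leaves as `C[NH:1]C`.
B: What remains of the carbon skeleton?
A: The fragment `[H]/N=C\C/[C-:2]=[O+:5]/[H]`. C2 is drawn there with a negative formal charge and O5 with a positive one, and C2-O5 rises to a double bond in the drawing. The imine end of the chain is drawn the same on both sides.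
B: One molecule becomes two, then. Where were the geometries found?
A: Saddle point and both minima were optimised at B3LYP-D3(BJ)/def2-SVP in the gas phase. All other levels are single points on those structures.
B: Then state the convention before any energy.
A: Here energies are given in electronic energy at B3LYP-D3(BJ)/def2-SVP in the gas phase, unless something else is named, and a barrier is counted from the minimum at the reactant end of the path.
B: How high is the climb, and how high does the product side lie?
A: The calculation gives a barrier of 74.3 kcal/mol in electronic energy above the minimum at the reactant end of the path at B3LYP-D3(BJ)/def2-SVP in the gas phase. For the two ends it gives a reaction energy of 60.7 kcal/mol in electronic energy between the minima at the two ends of the path at B3LYP-D3(BJ)/def2-SVP in the gas phase.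
B: Take the same functional with the dispersion term removed. What does the term do?
A: The calculation gives a barrier of 74.3 kcal/mol in electronic energy above the minimum at the reactant end of the path at B3LYP/def2-SVP//B3LYP-D3(BJ)/def2-SVP in the gas phase. As for the term itself, at B3LYP-D3(BJ)/def2-SVP, in electronic energy, the D3(BJ) dispersion term moves the barrier, counted from the minimum at the reactant end of the path, by 0.0 kcal/mol, which counts as about the same.
B: Now the next functional, with the other basis set. How high is the barrier there?
A: It comes out as a barrier of 82.2 kcal/mol in electronic energy above the minimum at the reactant end of the path at M06-2X/def2-TZVP//B3LYP-D3(BJ)/def2-SVP in the gas phase. Set against the geometry's own level, going from B3LYP-D3(BJ)/def2-SVP to M06-2X/def2-TZVP//B3LYP-D3(BJ)/def2-SVP, in electronic energy in the gas phase, raises the barrier, counted from the minimum at the reactant end of the path, by 7.9 kcal/mol.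
B: And the reaction energy there?
A: The calculation gives a reaction energy of 62.8 kcal/mol in electronic energy between the minima at the two ends of the path at M06-2X/def2-TZVP//B3LYP-D3(BJ)/def2-SVP in the gas phase.
B: One functional is left, in that same basis set. What does it give?
A: For the two ends it gives a reaction energy of 60.4 kcal/mol in electronic energy between the minima at the two ends of the path at ωB97M-V/def2-TZVP//B3LYP-D3(BJ)/def2-SVP in the gas phase. For the climb it gives a barrier of 80.7 kcal/mol in electronic energy above the minimum at the reactant end of the path at ωB97M-V/def2-TZVP//B3LYP-D3(BJ)/def2-SVP in the gas phase.
B: And the shift?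
A: For this saddle point, going from B3LYP-D3(BJ)/def2-SVP to ωB97M-V/def2-TZVP//B3LYP-D3(BJ)/def2-SVP, in electronic energy in the gas phase, raises the barrier, counted from the minimum at the reactant end of the path, by 6.4 kcal/mol.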